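`CC(=O)[N-:4]/[N+:1](C)=[N:8]/C.C[C:2]#[C:3]C(F)F`

Exam question: describe the path of this step from the reactant end to the product end, with its barrier and the place of its transition state.

The ring in which the bonds change has five atoms, N4, N1, N8, C2 and C3, and the reaction is `CC(=O)[N-:4]/[N+:1](C)=[N:8]/C.C[C:2]#[C:3]C(F)F>>CC(=O)[N:4]1[N:1](C)[N:8](C)[C:2](C)=[C:3]1C(F)F`. The step drawn here, read from left to right, is a 1,3-dipolar cycloaddition of an azimine to an alkyne.

In the left-hand reactant, N1 carries a formal positive charge and N4 a formal negative charge. N1 is joined to N4 by a single bond and to N8 by a double bond. N4 bears the acetyl group, and N1 and N8 bear one methyl group each. In the second reactant, C2 and C3 are joined by a triple bond, C2 bears a methyl group and C3 the difluoromethyl group.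

Two bonds form, N8-C2 and N4-C3, and they close the ring. N8-N1 drops to a single bond, and C2-C3 drops to a double bond. The drawn product carries no formal charge. Its ring runs from N4 through N1, N8, C2 and C3 and back to N4, and every substituent stays on the atom that bore it in the reactants. The three nitrogen atoms supply three ring members and the two alkyne carbons supply the other two.

Energies and bond orders carry the rest of the answer. Unless something else is named, an energy here is an electronic energy at B3LYP-D3(BJ)/def2-SVP in the gas phase and a barrier is counted from the complex of the two partners. Bond orders are Wiberg bond orders in the IAO basis and charges are IAO charges.

Look at the pairs N8 with C2 and N4 with C3: 24% into the stretch of the path in which the bonds change, the electronic energy at B3LYP-D3(BJ)/def2-SVP in the gas phase stands at 13.3 kcal/mol above the complex of the two partners; N8-C2 is 2.38 Å long (bond order 0.17), N4-C3 is 2.32 Å long (0.15).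

Where does the transition state lie? The transition state lies at 39% of the stretch of the path in which the bonds change.

How high is the barrier? The calculation gives a barrier that comes to 15.1 kcal/mol above the complex of the two partners, in electronic energy at B3LYP-D3(BJ)/def2-SVP in the gas phase. Beside it stands a barrier that comes to 17.2 kcal/mol above the complex of the two partners, in electronic energy at ωB97M-V/def2-TZVP//B3LYP-D3(BJ)/def2-SVP in the gas phase.

How far have the two forming bonds come at the transition state? At the transition state the two forming bonds stand, on average, at 28% of their change in bond order; under 40% counts as early and over 60% as late, so it is early; the per cent of the stretch measures something else, the place on the way. Along the path the bonds change in one stage.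

Look again at the pairs N8 with C2 and N4 with C3: 50% into the stretch of the path in which the bonds change, the electronic energy at B3LYP-D3(BJ)/def2-SVP in the gas phase stands at 13.6 kcal/mol above the complex of the two partners; N8-C2 is 2.07 Å long (bond order 0.46), N4-C3 is 2.03 Å long (0.43). The path goes on beyond the point at 50% of that stretch: the energy there is still 66.1 kcal/mol above the minimum at the product end of the path. The calculation finds a -52.5 kcal/mol reaction energy between the minima at the two ends of the path, in electronic energy at B3LYP-D3(BJ)/def2-SVP in the gas phase.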